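Bonds to make and break in `[CH2:8]=[S+:4][O-:1].C[C:6]#[C:2]c1ncco1>>C[C:6]1=[C:2](c2ncco2)[CH2:8][S:4][O:1]1`, by atom label: C8-C2 and O1-C6 are the two that form, and none of the bonds drawn on the left breaks outright. The step drawn here, read from left to right, is a 1,3-dipolar cycloaddition of a sulfine (a thiocarbonyl oxide) to an alkyne.

The sulfine is a chain of three heavy atoms: C8, S4, O1. C8 is a methylene end, with two hydrogens and a double bond to S4. S4 carries the formal positive charge. O1, joined to S4 by a single bond, carries the formal negative charge and has nothing else attached. The alkyne has C2 and C6 joined by a triple bond, and neither of these carbons has a hydrogen. C6 carries a methyl group. C2 carries an oxazole ring, a five-membered ring of three carbons, one nitrogen and one oxygen, attached through the carbon between its nitrogen and its oxygen.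

The pairing as drawn: C8 of the sulfine bonds to C2, the carbon with the oxazole ring, and O1 bonds to C6, the carbon with the methyl group. C8-S4 drops to a single bond. C2-C6, a triple bond in the alkyne, drops to a double bond. S4-O1 is drawn single on both sides of the arrow. At the saddle point the reacting atoms form a ring of five atoms.

The product is a neutral five-membered ring of O1, C6, C2, C8 and S4, with the formal charges gone: C6 now bears the methyl group and O1, C2 bears the oxazole ring and C8, and C8 is a methylene between C2 and S4.

The geometries come from B3LYP-D3(BJ)/def2-SVP; the barriers, electronic energies in the gas phase, count from the complex of the two partners. The barrier of this step: 23.9 kcal/mol at M06-2X/def2-TZVP; 24.3 kcal/mol at ωB97M-V/def2-TZVP; the move, +0.4 kcal/mol. Over 40 steps of the class, computed alike, that change has a median of -0.5 kcal/mol; its middle eight tenths run from -0.9 kcal/mol to 0.0 kcal/mol: this step lies over the upper end of that span. Between M06-2X/def2-TZVP and ωB97M-V/def2-TZVP the class's median move is small, -0.5 kcal/mol: on a next step of this class computed alike it is the allowance that counts: 0.5 kcal/mol around the barrier at M06-2X/def2-TZVP with the median added, as in eight of ten or more of these steps. For this step the sum did not come within the allowance: 23.4 kcal/mol, 0.9 kcal/mol from its barrier at ωB97M-V/def2-TZVP.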